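The structures as drawn are in `c1cc(c(OC[CH:1]=[CH2:9])[c:3]c1Nc1c2c(C)c(cn2ncn1)C(=O)OC)C(C)C>>c1c(c(C)c2c(Nc3ccc(c4OC[C@H:1]([CH2:9])[c:3]34)C(C)C)ncnn12)C(=O)OC`. C3 is a carbon of the benzene ring, and it carries the radical centre and no hydrogen. One ring neighbour of C3 carries the amino link to the fused heterocycle. The other ring neighbour carries the ether oxygen of the allyl group, and the isopropyl group stands next to that oxygen-bearing carbon. C1 is the inner alkene carbon, joined to the methylene on oxygen, and C9 is the terminal methylene. What happens here is a closure of a five-membered ring by an aryl radical at an allyl group. One bond forms: C1-C3. The new ring runs through C3, the oxygen-bearing ring carbon, the oxygen, the methylene and C1. C9-C1 drops to a single bond, and in the product the radical centre sits on C9.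

How close do C1 and C3 come at the transition state, and how much has the alkene bond stretched there? The drawn alkene has C9-C1 measuring 1.32 Å at the reactant end. The transition state has C1-C3 measuring 2.33 Å at the saddle point and C9-C1 measuring 1.34 Å at the saddle point. The finished ring has C1-C3 at 1.52 Å at the path's end and C9-C1 measuring 1.48 Å at the end of the path.

How high is the climb to that transition state, and where does the step finish? Behind energies and coordinates stands a neural network potential, OrbMol v2. Throughout, the measure is gas-phase free energy (low modes treated after Grimme, at 298 K and 1 atm), from the reactant-side minimum. The ring closure has a barrier that comes to 1.8 kcal/mol. For the finish, the calculation places a -34.5 kcal/mol reaction energy from the first minimum to the last. The path started from a single starting conformer. The potential was built to copy ωB97M-V/def2-TZVPD.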